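`COC[C@:7]1([Cl:1])[N:6]=[N:3]1`

Two bonds have to be broken in this case, C7-N6 and C7-N3, and no bond has to be made between atoms that start out unconnected. The step is drawn as `COC[C@:7]1([Cl:1])[N:6]=[N:3]1>>COC[C:7][Cl:1].[N:6]#[N:3]`.

As drawn, from left to right, this step is a loss of dinitrogen from a diazirine to a carbene.

The starting structure is `COC[C@:7]1([Cl:1])[N:6]=[N:3]1`. Its ring has three members: C7, N6 and N3. Each nitrogen atom is bonded to C7 and to the other nitrogen atom, and to nothing else. C7 holds four bonds in all, to N6, to N3, to Cl1 and to the methylene carbon of the side chain, which in turn carries the methoxy oxygen. On the right of the arrow, one molecule has become two. The fragment `COC[C:7][Cl:1]` has C7 bonded to Cl1 and to the methylene carbon alone, and the side chain is drawn as on the left. The two nitrogen atoms leave as `[N:6]#[N:3]`. N6-N3 is drawn as a double bond on the left and as a triple bond on the right, and it is present on both sides of the arrow. The ring is gone from the right-hand side.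

What the drawing leaves open is the course of the energy and the state of the ring bonds along the way. Unless something else is named, an energy here is an electronic energy at B3LYP-D3(BJ)/def2-SVP in the gas phase, and a barrier is counted from the minimum at the reactant end of the path. Also, bond orders are Wiberg bond orders in the IAO basis.

The bonds to look at are the two that join C7 to the nitrogen atoms. In the calculation, at 1% of the stretch of the path in which the bonds change the electronic energy at B3LYP-D3(BJ)/def2-SVP in the gas phase is 11.8 kcal/mol above the minimum at the reactant end of the path, with C7-N6 at 1.50 Å (bond order 0.94), C7-N3 at 1.61 Å (0.87).

Where does the transition state lie? The transition state comes at 37% of the stretch of the path in which the bonds change.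

What are the distances from C7 to N6 and to N3 at that saddle point? At 37% of the stretch of the path in which the bonds change the electronic energy at B3LYP-D3(BJ)/def2-SVP in the gas phase is 32.9 kcal/mol above the minimum at the reactant end of the path, with C7-N6 at 1.77 Å (bond order 0.63), C7-N3 at 2.07 Å (0.49).

How far have the bond changes come there? Judged by how far the bond changes have come at the transition state, 42% on average (under 40% early, over 60% late), the transition state is central; the per cent of the stretch says where it lies on the way, which is another measure.

How high is the barrier? The calculation finds a 32.9 kcal/mol barrier in electronic energy above the minimum at the reactant end of the path at B3LYP-D3(BJ)/def2-SVP in the gas phase, and beside it stands a 33.6 kcal/mol barrier in electronic energy above the minimum at the reactant end of the path at ωB97M-V/def2-TZVP//B3LYP-D3(BJ)/def2-SVP in the gas phase.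

The two bonds from C7 to N6 and N3 remain the ones to follow on the far side of the saddle point. The computed path then has this point: at 73% of the stretch of the path in which the bonds change the electronic energy at B3LYP-D3(BJ)/def2-SVP in the gas phase is 22.5 kcal/mol above the minimum at the reactant end of the path, with C7-N6 at 2.19 Å (bond order 0.19), C7-N3 at 2.49 Å (0.13).

At 73% of that stretch the path is not yet at its end: the energy there lies 11.8 kcal/mol above the minimum at the product end of the path. The step as a whole carries a 10.7 kcal/mol reaction energy in electronic energy between the minima at the two ends of the path at B3LYP-D3(BJ)/def2-SVP in the gas phase.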